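Note to self, on one reaction and four aldehydes. The ring where the bonds change has six atoms, and the propyl member draws it out: `C[C:9]1=[CH:5]C[CH:4]=[CH:7]1.CCC[CH:2]=[O:3]>>CCC[C@@H:2]1[C@@H:5]2C[C@@H:4]([CH:7]=[C:9]2C)[O:3]1`. Going round it: C5, C9, C7 and C4 from the diene, then O3 and C2 from the carbonyl group, and back to C5. The diene is `C[C:9]1=[CH:5]C[CH:4]=[CH:7]1`, the very same molecule in all four members, a five-membered carbon ring with a methyl group on C9. Among its reacting atoms C9 is the one with a substituent; C5, C7 and C4 each carry a hydrogen. The aldehyde here is `CCC[CH:2]=[O:3]`, with C2 as the carbonyl carbon and O3 as the carbonyl oxygen.

Two bonds form: C5-C2 and C4-O3. C5-C9 drops to a single bond, C7-C4 drops to a single bond, and C2-O3 drops to a single bond, while C9-C7 rises to a double bond. The methylene carbon between C4 and C5 takes no part in these changes and ends up in `CCC[C@H:2]1[O:3][C@@H:4]2[CH:7]=[C:9](C)[C@H:5]1C2` as a one-carbon bridge across the new ring. The labels also say which way round the aldehyde is joined: C2 goes to C5, the diene end next to the methyl-bearing C9, and O3 goes to C4, the diene end next to C7. All four members are drawn with this same connection.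

What varies is the group on C2, one bond away from the ring of six. Beside the aldehyde above stand `[O:3]=[CH:2]c1ncco1` for the oxazol-2-yl member, `CC(=O)OC[CH:2]=[O:3]` for the acetoxymethyl member and `[O:3]=[CH:2]C(F)F` for the difluoromethyl member. Sort them by the atom bound to C2. In the propyl, acetoxymethyl and difluoromethyl members it is an open-chain carbon with four single bonds; in the oxazol-2-yl member it is a ring carbon flanked by the ring oxygen and the ring nitrogen. Within the first group, the propyl group holds carbon and hydrogen alone, the acetoxymethyl group has an oxygen on the carbon bound to C2, and the difluoromethyl group has two fluorines on that carbon.

Questions to keep open: how high is the climb for each group, and which other quantity changes from member to member along with it? Take them one at a time: the reaction energy, then the lengths of the two forming bonds, then how evenly those bonds change.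

Barriers now. Unless something else is named, barriers are counted from the separated molecules and given in electronic energy, in the gas phase, at ωB97M-V/def2-TZVP//B3LYP-D3(BJ)/def2-SVP. The members are compared by their exo transition states, and the endo ones are left out. In rising order of the barrier in electronic energy above the separated molecules at ωB97M-V/def2-TZVP//B3LYP-D3(BJ)/def2-SVP in the gas phase: the difluoromethyl member, 13.0 kcal/mol; the oxazol-2-yl member, 16.7 kcal/mol; the acetoxymethyl member, 18.1 kcal/mol; the propyl member, 21.2 kcal/mol. The whole set covers a range of 8.2 kcal/mol between the lowest and the highest value of the barrier in electronic energy above the separated molecules at ωB97M-V/def2-TZVP//B3LYP-D3(BJ)/def2-SVP in the gas phase in the series.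

Quantity one is the energy of the whole reaction, from the two molecules to the bridged product. In rising order of the reaction energy in electronic energy between the separate, relaxed molecules of the two sides at ωB97M-V/def2-TZVP//B3LYP-D3(BJ)/def2-SVP in the gas phase: the difluoromethyl member, -19.6 kcal/mol; the acetoxymethyl member, -14.4 kcal/mol, and the oxazol-2-yl member, -14.1 kcal/mol, about the same; the propyl member, -11.7 kcal/mol. Does the reaction energy go along with the barrier here? Among the four members, in every pair that differs in both, the lower barrier in electronic energy above the separated molecules at ωB97M-V/def2-TZVP//B3LYP-D3(BJ)/def2-SVP in the gas phase goes with the lower reaction energy between the separate, relaxed molecules of the two sides; in one further pair the barrier differs though the reaction energy does not.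

Next, the forming bonds at the transition state. A definition for these notes: by bond order is meant the Wiberg bond order in the IAO basis, at B3LYP-D3(BJ)/def2-SVP. How long is C5-C2 at that point? In rising order of the length of C5-C2 at the transition state: the acetoxymethyl member, 1.94 Å, and the difluoromethyl member, 1.94 Å, and the propyl member, 1.94 Å, about the same; the oxazol-2-yl member, 1.99 Å. And C4-O3, in the same four structures? In rising order of the length of C4-O3 at the transition state: the oxazol-2-yl member, 2.04 Å; the propyl member, 2.15 Å, and the acetoxymethyl member, 2.17 Å, about the same; the difluoromethyl member, 2.21 Å. Does the C4-O3 distance go along with the barrier? Among the four members, in three of the five pairs that differ in both, the lower barrier in electronic energy above the separated molecules at ωB97M-V/def2-TZVP//B3LYP-D3(BJ)/def2-SVP in the gas phase goes with the longer C4-O3 distance at the transition state, in the other two with the shorter: the two do not go one way together; in one further pair the barrier differs though that distance does not.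

Now to how evenly the two new bonds change. In rising order of the synchronicity at the transition state: the difluoromethyl member, 0.71, and the acetoxymethyl member, 0.73, and the propyl member, 0.74, about the same; the oxazol-2-yl member, 0.87. How far have the two of them got by the transition state? The two forming bonds have made 44% of their change in bond order on average at the transition state of the propyl member, and the two forming bonds have made 46% of their change in bond order on average at the transition state of the oxazol-2-yl member. Turning to the remaining two aldehydes, the two forming bonds have made 43% of their change in bond order on average at the transition state of the acetoxymethyl member, and the two forming bonds have made 41% of their change in bond order on average at the transition state of the difluoromethyl member.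

Which of the two new bonds has come further? C5-C2 is further along than C4-O3 at the transition state of the propyl member. At the transition state of the acetoxymethyl member, C5-C2 is further along than C4-O3, and at the transition state of the difluoromethyl member, C5-C2 is further along than C4-O3. Where on the path does the saddle point lie? The transition state is central in all four members.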